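`C[C:2](=O)[C@@:6]1(C)[CH:1]=[CH:9][C:7](c2ccccc2F)=[CH:3]1`

C2-C1 forms and C2-C6 breaks in this reaction: `C[C:2](=O)[C@@:6]1(C)[CH:1]=[CH:9][C:7](c2ccccc2F)=[CH:3]1>>C[C:2](=O)[C@@H:1]1[C:6](C)=[CH:3][C:7](c2ccccc2F)=[CH:9]1`. The step drawn here, read from left to right, is a [1,5]-sigmatropic shift of an acyl group around a cyclopentadiene ring.

The reactant has a five-membered carbon ring, running C6, C1, C9, C7, C3 and back to C6. C6 is the saturated ring carbon and bears no hydrogen: it carries a methyl group and an acetyl group, and with four different substituents it is a stereocentre. C2 is the carbonyl carbon of that acetyl group, with its oxygen and its own methyl group attached. The ring's two double bonds are drawn between C1 and C9 and between C7 and C3. C1, C9 and C3 each bear one hydrogen. C7 bears a phenyl ring with a fluorine on the carbon ortho to the point of attachment. C1 and C3 are the two ring neighbours of C6.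

The acetyl group comes through the step whole: C2 keeps its oxygen and its methyl group, and its link to the ring is the one attachment that changes. The fluorophenyl group stays on C7, and the ring methyl group stays on C6. Within the ring, C1-C9 drops to a single bond and C7-C3 drops to a single bond, while C6-C3 rises to a double bond and C9-C7 rises to a double bond. The new saturated ring carbon of the product is C1, which bears the acetyl group and a hydrogen and is now the stereocentre.

Electronic energies in the gas phase, barriers from the reactant at its lowest located minimum; both levels on geometries from B3LYP-D3(BJ)/def2-SVP. 19.0 kcal/mol at B3LYP/def2-SVP, 19.1 kcal/mol at B3LYP-D3(BJ)/def2-SVP: this step's barrier moves by +0.1 kcal/mol between the two. In its class, 60 steps computed alike, the same change comes to +0.3 kcal/mol in the median and to between -0.4 kcal/mol and +1.2 kcal/mol in eight of ten: this step lies inside that span. The class's median move, +0.3 kcal/mol, is small: what counts on a next step of this class computed alike is the allowance: the barrier at B3LYP/def2-SVP with the median added came within 0.9 kcal/mol of the barrier at B3LYP-D3(BJ)/def2-SVP in eight of ten or more of these steps. For this step the sum is 19.3 kcal/mol and the barrier at B3LYP-D3(BJ)/def2-SVP 19.1 kcal/mol: 0.2 kcal/mol apart, within the allowance.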